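`CN1[CH2:6][C:4](Cl)=[C:5](C)[CH2:3]1>>Cn1[cH:6][c:4](Cl)[c:5](C)[cH:3]1.[H][H]`

`CN1[CH2:6][C:4](c2ccc([N+](=O)[O-])cc2)=[C:5](C)[CH2:3]1>>Cn1[cH:6][c:4](-c2ccc([N+](=O)[O-])cc2)[c:5](C)[cH:3]1.[H][H]`

Read from left to right, both reactions drawn here are of one class: each is a loss of dihydrogen from a five-membered ring (a 1,4-elimination across the ring).

The single change between the two structures is the group on C4: a chlorine atom in the chloro member, a 4-nitrophenyl group in the 4-nitrophenyl member. The rest of the two reactants is shared. Each is a five-membered ring of one nitrogen and four carbons, with a methyl group on the nitrogen. That nitrogen is bonded to two methylene carbons, C6 and C3. Between these stand C4 and C5, joined by the one ring double bond, and C5 carries a methyl group.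

The same atoms react in both members: H6-C6 breaks, C3-H3 breaks, and the new bond H6-H3 forms. Within the ring, C6-C4 rises to a double bond, C5-C3 rises to a double bond, and C4-C5 drops to a single bond.

The changed group is attached to C4, an atom that carries neither departing hydrogen. C4 is an atom of two ring bonds that change, and it is directly bonded to C6, which gives up H6. In the 4-nitrophenyl member, the nitro group stands on the benzene ring opposite the carbon bonded to C4. The products of each member are dihydrogen and a pyrrole ring that keeps both methyl groups and carries the chlorine atom or the 4-nitrophenyl group on C4.

Both media use one set of geometries, optimised in the gas phase; which barrier is the lower is said only for gaps over 1.0 kcal/mol; for either member a barrier is the height above the reactant at its lowest located minimum; every barrier below is an electronic energy at B3LYP-D3(BJ)/def2-SVP.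

In the gas phase the calculation gives 47.8 kcal/mol for the chloro member and 45.3 kcal/mol for the 4-nitrophenyl member: the 4-nitrophenyl member has the lower barrier, by 2.5 kcal/mol.

The barriers in a conductor-like polarizable continuum model of acetonitrile are 46.6 kcal/mol for the chloro member and 44.3 kcal/mol for the 4-nitrophenyl member; the 4-nitrophenyl member's is the lower by 2.3 kcal/mol.

The barriers move by -1.2 kcal/mol for the chloro member and by -1.0 kcal/mol for the 4-nitrophenyl member between the gas phase and the conductor-like model of acetonitrile; the gap between the two, counted as the 4-nitrophenyl member's barrier less the chloro member's, changes from -2.5 kcal/mol to -2.3 kcal/mol, by 0.2 kcal/mol.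

Over 245 counted pairs, made of 213 reactions of this class, by size, the median move is 0.5 kcal/mol for a barrier and 0.1 kcal/mol for a gap, and eight gaps of ten move by 0.2 kcal/mol or less; 72 of the pairs have a gap that is called in the gas phase: in the conductor-like model of acetonitrile the order is kept in 64 of these, turned round in none and too close to call in 8; this pair is one of those counted.

If a further pair of this class is in question, carry the gap over from the gas phase to the conductor-like model of acetonitrile unchanged and allow 0.2 kcal/mol, which covers eight cases of ten; the barriers themselves move at least twice as far: 0.5 kcal/mol in the median against 0.1 kcal/mol; the 0.2 kcal/mol comes from the spread of the gaps' moves and says nothing of the error of the continuum model.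

For this pair the gap's move is 0.2 kcal/mol: within the 0.2 kcal/mol that covers eight cases of ten; the pair's order holds: the 4-nitrophenyl member has the lower barrier in the gas phase and in the conductor-like model of acetonitrile.

How often such an estimate holds was counted on some computed cases of the class; for further cases it may hold less often.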